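Note to self: start from the drawing, `Fc1cc(F)cc([S@:6]([CH2:4][CH:8]=[CH2:2])=[O:3])c1>>Fc1cc(F)cc([S:6][O:3][CH2:2][CH:8]=[CH2:4])c1`. On the left, S6 carries three things: the oxygen O3, drawn doubly bonded to it, a difluorophenyl ring, and a three-carbon allyl chain held through C4. The two fluorines stand meta to the ring carbon that bears S6, and no other group sits on that ring. C4 is a methylene carbon with two hydrogens, joined to C8. C8 has one hydrogen and is double-bonded to C2, the terminal methylene carbon, which also has two hydrogens. The chain has no substituent beyond these hydrogens. S6 is drawn with a stereo mark, O3 bears nothing besides S6, and neither side has a formal charge.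

The step drawn here, read from left to right, is a [2,3]-sigmatropic rearrangement of an allylic sulfoxide or selenoxide (the Mislow-Evans type).

Now the changes, reading across the arrow. One bond forms, one breaks, and three others change order, all among C2, C4, C8, O3 and S6. C2-O3 forms: O3 now bridges S6 and C2, and C2 is a methylene carbon bound to oxygen. C4-S6 breaks: C4 now bears no sulfur and ends the chain as its terminal methylene carbon. C2-C8 and O3-S6 each drop to a single bond and C8-C4 rises to a double bond, with C8 still holding its one hydrogen. On the right, S6 bears the difluorophenyl ring and O3 and nothing else, and it has no stereo mark. The ring and its fluorines stand unchanged across the arrow.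

In this class one molecule passes through the saddle point; level, geometries and harmonic frequencies: B3LYP-D3(BJ)/def2-SVP, gas phase; both barriers count from the reactant at its lowest located minimum. Zero-point energy is what a molecule's vibrations keep at absolute zero; a barrier takes in its change from starting point to saddle point. In electronic energy 12.0 kcal/mol, with zero-point energy 11.4 kcal/mol: this reaction's correction comes to -0.6 kcal/mol. 114 reactions counted for the class: a median correction of -0.7 kcal/mol, four in five between -1.0 kcal/mol and -0.5 kcal/mol. A margin of 0.3 kcal/mol around the electronic barrier less 0.7 kcal/mol took in at least four in five of these reactions: keep it for a further reaction. 12.0 kcal/mol less 0.7 kcal/mol leaves 11.3 kcal/mol; computed: 11.4 kcal/mol; the gap, 0.1 kcal/mol, lies inside the margin. This step's electronic barrier is better taken from ωB97M-V/def2-TZVP, which on the same geometries gives 24.3 kcal/mol.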